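`C[C:5](=[NH:6])[O:2][CH2:3]/[CH:1]=[CH:8]/c1cccc(C#N)c1`

Two bonds are at stake on our board, N6-C8 and O2-C3, in this reaction: `C[C:5](=[NH:6])[O:2][CH2:3]/[CH:1]=[CH:8]/c1cccc(C#N)c1>>C[C:5]([NH:6][C@H:8](c1cccc(C#N)c1)[CH:1]=[CH2:3])=[O:2]`. Reading from left to right, N6-C8 forms and O2-C3 breaks. Around them the drawing rearranges the rest of the chain: C5-O2 rises to a double bond, C3-C1 rises to a double bond, N6-C5 drops to a single bond and C1-C8 drops to a single bond. The benzene ring with its cyano group stands on C8 on both sides of the arrow, and the methyl group stands on C5.

The step drawn here, read from left to right, is a [3,3]-sigmatropic rearrangement of an allylic imidate to an amide (the Overman type).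

The saddle point and the minima on both sides are optimised at B3LYP-D3(BJ)/def2-SVP, and every other level we use today is a single point on those geometries. At the saddle point the reacting atoms form a ring of six atoms, a chair. So let us write our questions up. How high does this saddle point stand above the reactant at each level? What does each level give for the step as a whole? And how far does each barrier lie from the one at the level of the geometries?

We fix the setting, unless another is named: electronic energy, B3LYP-D3(BJ)/def2-SVP, the gas phase, with a barrier measured from the reactant at its lowest located minimum. Our starting line is what the calculation gives there, a barrier that comes to 37.4 kcal/mol above the reactant at its lowest located minimum, in electronic energy at B3LYP-D3(BJ)/def2-SVP in the gas phase. For the step as a whole we write down a reaction energy that comes to -15.0 kcal/mol between the reactant and the product, each at its lowest located minimum, in electronic energy at B3LYP-D3(BJ)/def2-SVP in the gas phase.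

Now we turn to the next column on our board. The calculation has a barrier that comes to 44.6 kcal/mol above the reactant at its lowest located minimum, in electronic energy at M06-2X/6-31G(d)//B3LYP-D3(BJ)/def2-SVP in the gas phase. Beside it on the board goes a reaction energy that comes to -12.4 kcal/mol between the reactant and the product, each at its lowest located minimum, in electronic energy at M06-2X/6-31G(d)//B3LYP-D3(BJ)/def2-SVP in the gas phase. Going from B3LYP-D3(BJ)/def2-SVP to M06-2X/6-31G(d)//B3LYP-D3(BJ)/def2-SVP, in electronic energy in the gas phase, raises the barrier, counted from the reactant at its lowest located minimum, by 7.2 kcal/mol.

Let us change the basis set and keep the rest. Here the computed result is a barrier that comes to 43.1 kcal/mol above the reactant at its lowest located minimum, in electronic energy at M06-2X/6-311+G(d,p)//B3LYP-D3(BJ)/def2-SVP in the gas phase. The step as a whole comes with a reaction energy that comes to -13.4 kcal/mol between the reactant and the product, each at its lowest located minimum, in electronic energy at M06-2X/6-311+G(d,p)//B3LYP-D3(BJ)/def2-SVP in the gas phase. Going from B3LYP-D3(BJ)/def2-SVP to M06-2X/6-311+G(d,p)//B3LYP-D3(BJ)/def2-SVP, in electronic energy in the gas phase, raises the barrier, counted from the reactant at its lowest located minimum, by 5.7 kcal/mol.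

One more column remains, with the same basis set and another functional. On our structures the calculation arrives at a barrier that comes to 41.2 kcal/mol above the reactant at its lowest located minimum, in electronic energy at ωB97X-D/6-311+G(d,p)//B3LYP-D3(BJ)/def2-SVP in the gas phase. We write next to it a reaction energy that comes to -16.1 kcal/mol between the reactant and the product, each at its lowest located minimum, in electronic energy at ωB97X-D/6-311+G(d,p)//B3LYP-D3(BJ)/def2-SVP in the gas phase. Going from B3LYP-D3(BJ)/def2-SVP to ωB97X-D/6-311+G(d,p)//B3LYP-D3(BJ)/def2-SVP, in electronic energy in the gas phase, raises the barrier, counted from the reactant at its lowest located minimum, by 3.8 kcal/mol.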